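What happens, bond by bond and in energy, in the step `Br/[CH:2]=[CH:3]/[CH:7]=[CH2:4].CCC(=O)/[CH:8]=[CH:1]/C>>CCC(=O)[C@@H:8]1[CH2:4][CH:7]=[CH:3][C@H:2](Br)[C@H:1]1C`?

Partner A is `[CH2:4]=[CH:7]/[CH:3]=[CH:2]/Br`, which bears C2, C3, C4 and C7, and partner B is `C/[CH:1]=[CH:8]/C(=O)CC`, which bears C1 and C8. Partner A is a chain of four carbons with its double bonds at C3-C2 and C4-C7. The bromine sits on C2 at one end of this chain, and C4 at the other end is a methylene end. In partner B, the double bond C8-C1 carries the propanoyl group on C8 and a methyl group on C1.

As drawn, from left to right, this step is a Diels-Alder reaction.

Two bonds form, C4-C8 and C2-C1, and these close a ring of six carbons in the product. C7-C3 rises to a double bond, while C4-C7, C3-C2 and C8-C1 each drop to a single bond. How long are the two new bonds at the saddle point, how far has each come, and which partner gives electrons?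

The optimised saddle point, endo and with the propanoyl carbonyl group s-cis to the double bond C8-C1, has a single imaginary frequency of 479i cm-1. Its geometry shows lengths of 2.33 Å for C4-C8 and 2.16 Å for C2-C1 at the transition state. The path ends with a C4-C8 distance of 1.54 Å at the product end of the path and a C2-C1 distance of 1.53 Å.

How far have the bonds come? The bond orders are of Wiberg's kind, in the IAO basis and the charges are IAO charges, at B3LYP-D3(BJ)/def2-SVP. C4-C8 stands at 31% of its change in bond order at the transition state, and C2-C1 stands at 41% of its change in bond order. The two forming bonds have made 36% of their change in bond order on average. Where does this point lie between reactants and product? The transition state is early, and the path has a single stage.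

Which partner gives electrons? Partner A has given up 0.04 e of charge at the transition state, and partner B has taken up 0.04 e of charge at the transition state. On the orbital side, the gap from the HOMO of partner A to the LUMO of partner B at B3LYP-D3(BJ)/def2-SVP, 5.1 eV, is smaller than the gap from the HOMO of partner B to the LUMO of partner A at B3LYP-D3(BJ)/def2-SVP, 5.4 eV.

How high is the climb? The level is ωB97M-V/def2-TZVP//B3LYP-D3(BJ)/def2-SVP in the gas phase, the energies are given in electronic energy and a barrier is counted from the separated molecules, unless something else is named. For this step the calculation gives a barrier of 18.2 kcal/mol above the separated molecules, in electronic energy at ωB97M-V/def2-TZVP//B3LYP-D3(BJ)/def2-SVP in the gas phase.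

What does it cost to bend each partner into shape? The 21.1 kcal/mol of electronic energy to distort partner A, the 11.5 kcal/mol of electronic energy to distort partner B and the electronic interaction energy of -20.7 kcal/mol between them add up to the barrier of 11.9 kcal/mol in electronic energy above the separated molecules at B3LYP-D3(BJ)/def2-SVP in the gas phase.

Where does the step end? The two sides are separated by a reaction energy of -46.0 kcal/mol between the separate, relaxed molecules of the two sides, in electronic energy at ωB97M-V/def2-TZVP//B3LYP-D3(BJ)/def2-SVP in the gas phase.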